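The forecaster saw the structures, the bonds that change, the level and the medium, and it saw no number of the calculation. It had no barrier, no length, no bond order and no orbital energy to look at. Its reasoning had to run from the drawing alone.

The step as drawn: `Fc1ccc([N:7]=[N+:6]=[N-:8])cc1.[CH:5]#[CH:1]>>Fc1ccc(-[n:7]2[n:6][n:8][cH:1][cH:5]2)cc1`. As drawn, from left to right, this step is a 1,3-dipolar cycloaddition of an azide to an alkyne. Partner A is `[N-:8]=[N+:6]=[N:7]c1ccc(F)cc1`, which bears N6, N7 and N8, and partner B is `[CH:5]#[CH:1]`, which bears C1 and C5.

Reading the drawing: the fluorine and the azide group stand opposite each other on the benzene ring. N7 is the nitrogen on the ring, N6 the middle one and N8 the terminal one. C1 and C5 are the two ends of the triple bond. N7-C5 and N8-C1 form, and a five-membered ring closes through N7, N6, N8, C1 and C5.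

The forecaster reasoned that the frontier orbital gap should be large because partner B has no withdrawing or donating group. The forecaster thought the step should be sluggish on that account, and it thought the fluorine too remote to move the barrier much. The forecaster inferred a barrier height from these points. The forecaster argued that N8 should be the more reactive end. It reasoned, mistakenly, that the aryl group on N7 should make that end the less nucleophilic one, whereas in an azide the substituted nitrogen is the more nucleophilic end. The forecaster expected N8-C1 to be shorter than N7-C5 at the transition state. It thought the difference should stay small since partner B is symmetric. It guessed a distance for each forming bond on that footing. The forecaster reasoned that a strongly exothermic step should have an early transition state.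

Now the calculation. The level is B3LYP-D3(BJ)/def2-TZVP//B3LYP-D3(BJ)/def2-SVP in the gas phase, the energies are given in electronic energy and a barrier is counted from the complex of the two partners, unless something else is named. By bond order is meant the Wiberg bond order in the IAO basis, by charge the IAO charge, at B3LYP-D3(BJ)/def2-SVP.

Start with the frontier orbitals. Partner A has the HOMO of partner A at -6.4 eV at B3LYP-D3(BJ)/def2-SVP and the LUMO of partner A at -1.2 eV at B3LYP-D3(BJ)/def2-SVP. Partner B has the HOMO of partner B at -8.0 eV at B3LYP-D3(BJ)/def2-SVP and the LUMO of partner B at 1.0 eV at B3LYP-D3(BJ)/def2-SVP. The gap from the HOMO of partner A to the LUMO of partner B at B3LYP-D3(BJ)/def2-SVP, 7.3 eV, is larger than the gap from the HOMO of partner B to the LUMO of partner A at B3LYP-D3(BJ)/def2-SVP, 6.8 eV.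

How high is the climb? The calculation first offers a barrier that comes to 13.7 kcal/mol above the separated molecules, in electronic energy at B3LYP-D3(BJ)/def2-SVP in the gas phase. Next to it stands a barrier that comes to 19.9 kcal/mol above the complex of the two partners, in electronic energy at B3LYP-D3(BJ)/def2-TZVP//B3LYP-D3(BJ)/def2-SVP in the gas phase. The blind forecast of 25.0 kcal/mol for the barrier in electronic energy above the complex of the two partners at B3LYP-D3(BJ)/def2-TZVP//B3LYP-D3(BJ)/def2-SVP in the gas phase turned out 5.1 kcal/mol too high.

What does the energy at the saddle point split into? The electronic distortion energy of partner B at B3LYP-D3(BJ)/def2-SVP in the gas phase, 6.3 kcal/mol, is smaller than that of partner A, 18.8 kcal/mol. The other term is an electronic interaction energy of -11.3 kcal/mol between the two distorted partners at the transition state at B3LYP-D3(BJ)/def2-SVP in the gas phase. Over the whole step the calculation has a reaction energy that comes to -62.8 kcal/mol between the minima at the two ends of the path, in electronic energy at B3LYP-D3(BJ)/def2-TZVP//B3LYP-D3(BJ)/def2-SVP in the gas phase.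

How long are the forming bonds at the saddle point? The optimised structure has an N7-C5 distance of 2.20 Å at the transition state. The forecast of 2.25 Å for N7-C5 turned out 0.05 Å too long, which counts as a hit. For the second forming bond it has an N8-C1 distance of 2.14 Å. The forecast of 2.15 Å for N8-C1 turned out 0.01 Å too long, which counts as a hit. The closed ring has an N7-C5 distance of 1.36 Å at the product end of the path and an N8-C1 distance of 1.36 Å.

Now the motion through the saddle point, which has a single imaginary frequency of 430i cm-1. N7-C5 makes up 34% of the stretching of the two forming bonds in the imaginary mode, and N8-C1 makes up 66% of the stretching of the two forming bonds in the imaginary mode. Along the path the bonds change in one stage.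

The two alkyne carbons come next. The path has C5 with a charge of -0.19 e at the reactant end of the path and C5 with a charge of -0.16 e at the transition state. Beside these stand C1 with a charge of -0.20 e at the reactant end of the path and C1 with a charge of -0.20 e at the transition state.

How far have the bonds come? The saddle point has N7-C5 with a bond order of 0.27 and N8-C1 with a bond order of 0.32. Inside the two partners it has N6-N8 with a bond order of 2.12 and C5-C1 with a bond order of 2.61. N7-C5 has covered 22% of the way to its product bond order, and N8-C1 has covered 24% of the way to its product bond order. The two forming bonds have made 23% of their change in bond order on average. The same structure has a synchronicity of 0.96 at the transition state. The blind forecast that the transition state would be early holds: this is an early transition state.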